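`C[Si](C)(C)[N:3]=[N+:7]=[N-:4].C/[CH:9]=[CH:5]/[N+](=O)[O-]`

A trimethylsilyl group sits on N3 of the azide `C[Si](C)(C)[N:3]=[N+:7]=[N-:4]`, and a nitro group sits on C5 of `C/[CH:9]=[CH:5]/[N+](=O)[O-]`, whose other alkene carbon, C9, bears a methyl group. Each alkene carbon also carries one hydrogen, and the methyl and nitro groups are drawn trans across the C9-C5 double bond. The whole reaction as drawn is `C[Si](C)(C)[N:3]=[N+:7]=[N-:4].C/[CH:9]=[CH:5]/[N+](=O)[O-]>>C[Si](C)(C)[N:3]1[N:7]=[N:4][C@@H:5]([N+](=O)[O-])[C@@H:9]1C`. The step drawn here, read from left to right, is a 1,3-dipolar cycloaddition of an azide to an alkene.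

The azide is a chain of three nitrogen atoms. N3 is bonded to silicon and to N7; N7 is the middle atom and has a formal positive charge; N4 is the end atom and has a formal negative charge. The silicon atom carries three methyl groups and N3 carries no hydrogen. In the alkene partner, the nitro nitrogen is attached directly to C5 and has its own formal positive charge, balanced by one formally negative oxygen. The nitro group, the methyl group on C9 and the trimethylsilyl group keep their bonds throughout the step.

Two bonds form, N3-C9 and N4-C5. The nitrogen bearing silicon thus joins the carbon bearing methyl, and the end nitrogen joins the carbon bearing the nitro group. N3-N7 drops to a single bond, and C9-C5 drops to a single bond. N7 and N4 are drawn with a double bond on both sides of the arrow. The product contains a new five-membered ring of N3, N7, N4, C5 and C9, in which N7 and N4 have lost their formal charges, and C5 and C9 are drawn as stereocentres.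

Gas phase, electronic energies, barriers from the separated molecules; the geometries come from B3LYP-D3(BJ)/def2-SVP. This step's barrier is 20.4 kcal/mol at M06-2X/def2-TZVP and 17.9 kcal/mol at ωB97M-V/def2-TZVP: it moves by -2.5 kcal/mol. That move has a median of -2.4 kcal/mol in its class (443 steps computed alike) and runs from -2.7 kcal/mol to -1.9 kcal/mol in eight of ten: this step lies inside that span. Add the class's median to a barrier at M06-2X/def2-TZVP: in eight of ten or more of these steps the sum lay within 0.5 kcal/mol of the barrier at ωB97M-V/def2-TZVP; on a next step of the class allow for as much. Tried on this step: 18.0 kcal/mol expected, 17.9 kcal/mol found at ωB97M-V/def2-TZVP: off by 0.1 kcal/mol, inside the allowance.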